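`CC(=O)[C-:2]([N+:3](CC(C)C)=[CH2:1])[C:9](C)=[O:6]`

Which bonds have to be made and broken among C1, N3, C2, C9 and O6? Read them off the drawing: `CC(=O)[C-:2]([N+:3](CC(C)C)=[CH2:1])[C:9](C)=[O:6]>>CC(=O)[C:2]1=[C:9](C)[O:6][CH2:1][N:3]1CC(C)C`. The step drawn here, read from left to right, is a ring closure of an acyl azomethine ylide to a 4-oxazoline. What does the left side hold? You see a molecule with a formal plus charge on N3 and a formal minus charge on C2. N3 is double-bonded to C1 and singly bonded to C2 and to an isobutyl group. C2 carries two acetyl groups, and C9 is the carbonyl carbon of one of them, with a methyl group beside it. What sits at the ends of the new bond? C1 is a methylene carbon with two hydrogens, and O6 is the carbonyl oxygen on C9. One bond is made, C1-O6, and none is broken. N3-C1 drops to a single bond. C9-O6 drops to a single bond. C2-C9 rises to a double bond. And the right side? You now have a five-membered ring of C2, C9, O6, C1 and N3, and the drawing shows no formal charge on any atom. The geometries are those optimised in the gas phase, and a solvent model enters by single-point energies on them; the level is B3LYP-D3(BJ)/def2-SVP throughout, and the kind of energy is electronic; each barrier stands above the reactant at its lowest located minimum. In the gas phase this step's barrier is 2.1 kcal/mol; in a conductor-like polarizable continuum model of acetonitrile it is 3.4 kcal/mol; the shift with the change of medium is +1.3 kcal/mol. Across the 43 steps counted in this class, the median shift of the barrier is +1.2 kcal/mol; eight of ten lie between +0.4 kcal/mol and +2.0 kcal/mol; this step, itself counted, lies within that span. When a further step of the class is taken up, the barrier in the gas phase plus 1.2 kcal/mol serves as the estimate of the one in the conductor-like model of acetonitrile, the margin being 0.8 kcal/mol (so far does the span reach from its median); the margin tells how well the one medium's barrier can stand in for the other's, nothing on the continuum model's accuracy; the margin of this class is larger than half of its median shift (0.8 kcal/mol against 1.2 kcal/mol): in eight of ten counted steps the barrier shifts the same way, by +0.4 kcal/mol at one end and +2.0 kcal/mol at the other. On the present step 2.1 kcal/mol plus 1.2 kcal/mol comes out at 3.3 kcal/mol; the calculation in the conductor-like model of acetonitrile gives 3.4 kcal/mol, a distance of 0.1 kcal/mol, inside the margin; without the 1.2 kcal/mol of the rule the gap is 1.3 kcal/mol.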